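Student: In `C[C:3]([CH3:4])=[C:8](c1ccc(C#N)cc1)[CH:6]=[O:7]>>C[C:3](=[CH2:4])/[C:8](c1ccc(C#N)cc1)=[CH:6]\[OH:7]`, which bonds change, and what do I allow for on the barrier of a next step of this kind?

Tutor: H4-O7 has to be made and H4-C4 has to be broken. As drawn, from left to right, this step is a [1,5] sigmatropic shift of hydrogen from a methyl group, cis to the carbonyl group, to the oxygen of an enone or enal, giving a dienol. The reactant, `C[C:3]([CH3:4])=[C:8]([CH:6]=[O:7])c1ccc(C#N)cc1`, is an aldehyde: C6 carries O7 by a double bond, bears its own hydrogen and is joined to C8. C8 is double-bonded to C3 and also bears a phenyl ring with a cyano group para to C8. C3 carries two methyl groups, and C4 is the one of them that holds H4. The chain C4, C3, C8, C6, O7 has C4 at one end and O7 at the other, and H4 passes from the one end to the other. Along that chain, C4-C3 rises to a double bond, C3-C8 drops to a single bond, C8-C6 rises to a double bond and C6-O7 drops to a single bond. The product, `[CH2:4]=[C:3](C)/[C:8](=[CH:6]\[OH:7])c1ccc(C#N)cc1`, is new in its methylene end at C4 and in its hydroxyl group, O7 with the former H4, on C6.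

Gas phase, electronic energies, barriers from the reactant at its lowest located minimum; the geometries come from B3LYP-D3(BJ)/def2-SVP. +1.1 kcal/mol: by so much this step's barrier moves from B3LYP-D3(BJ)/def2-SVP, 25.0 kcal/mol, to B3LYP-D3(BJ)/def2-TZVP, 26.1 kcal/mol. In its class the 225 steps computed alike have a median move of +1.1 kcal/mol; eight of ten moves range from +0.7 kcal/mol to +1.7 kcal/mol: this step lies inside that span. What carries over to a next step computed alike is the barrier at B3LYP-D3(BJ)/def2-SVP plus the class's median, with an allowance of 0.6 kcal/mol, as an estimate of the barrier at B3LYP-D3(BJ)/def2-TZVP: the sum lay that near in eight of ten or more of the steps counted. Left as it stands, this step's 25.0 kcal/mol at B3LYP-D3(BJ)/def2-SVP lies 1.1 kcal/mol from its barrier at B3LYP-D3(BJ)/def2-TZVP; the class's median added gives a sum of 26.1 kcal/mol, 0.0 kcal/mol away: within the allowance. The 225 steps counted include this step.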